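`O=[C:5]=[C:2](Cl)Cl.CC(C)(C1CC1)[C:1]#[CH:7]`

Two bonds to make, C2-C7 and C5-C1, and none drawn as breaking outright, in `O=[C:5]=[C:2](Cl)Cl.CC(C)(C1CC1)[C:1]#[CH:7]>>CC(C)(C1CC1)[C:1]1=[CH:7][C:2](Cl)(Cl)[C:5]1=O`. As drawn, C2-C5 drops to a single bond, and C1-C7 goes from a triple bond to a double bond. C2 and C5 both come from the ketene, C1 and C7 from the alkyne. The product, `CC(C)(C1=CC(Cl)(Cl)C1=O)C1CC1`, holds a new four-membered ring with a carbonyl group in it.

That drawing is the cyclopropyl member, with `[CH:7]#[C:1]C(C)(C)C1CC1` as the alkyne. The isopropyl member takes `[CH:7]#[C:1]C(C)(C)C(C)C` and the same ketene, `O=C=C(Cl)Cl`. One group differs and nothing else. It stands on the carbon that carries the two methyl groups, and that carbon is joined to C1. The varied group is further off: on no reacting atom, and next to none.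

Open questions for these notes. What does a change at that distance do to the barrier? Does it touch the balance between the two new bonds? Does it touch the charges on the reacting carbons, or the place where the step ends?

A note on the energies: what follows is electronic energy at ωB97M-V/def2-TZVP on geometries from B3LYP-D3(BJ)/def2-SVP in the gas phase, with each barrier counted from the separated molecules, wherever nothing else is named. Now the barrier itself: from the cyclopropyl member to the isopropyl member the barrier in electronic energy above the separated molecules at ωB97M-V/def2-TZVP//B3LYP-D3(BJ)/def2-SVP in the gas phase goes down by 1.3 kcal/mol, from 18.3 kcal/mol to 17.0 kcal/mol.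

On to the transition states, one member at a time. For the bond data, charges are IAO charges and bond orders are Wiberg bond orders in the IAO basis, at B3LYP-D3(BJ)/def2-SVP. C1 is the alkyne carbon joined to the carbon that carries the group. The bond to take up is then C5-C1, with C2-C7 beside it. How do the two stand in the cyclopropyl member? At the transition state of the cyclopropyl member, C2-C7 is less advanced than C5-C1. Now the other member: C5-C1 is further along than C2-C7 at the transition state of the isopropyl member.

Where on the path does the saddle point lie? The transition state is early in both members.

How far has each new bond come in numbers, and what charge sits on each of the four reacting carbons? The two members are about the same in the share of its change in bond order that C2-C7 has made, the share of its change in bond order that C5-C1 has made, the charge on C2, the charge on C5, the charge on C1 and the charge on C7, all at the transition state.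

Where does the step end? The reaction energy in electronic energy between the separate, relaxed molecules of the two sides at ωB97M-V/def2-TZVP//B3LYP-D3(BJ)/def2-SVP in the gas phase for the cyclopropyl member, -55.7 kcal/mol, and that for the isopropyl member, -56.6 kcal/mol, are about the same.

Last, the two barriers a second time: the barrier in electronic energy above the separated molecules at B3LYP-D3(BJ)/def2-SVP in the gas phase for the isopropyl member, 9.0 kcal/mol, is lower than that for the cyclopropyl member, 10.7 kcal/mol.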